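How far can a class's median stand in for one of its members? I take one case and go through it in order.

The reactant is `Nc1ccco1`, with labels `N[c:5]1o[cH:3][cH:8][cH:7]1`. It is a ring of five atoms: one oxygen and four carbons. C5 carries the amino group and is bonded to the ring oxygen. C3 is bonded to the same oxygen on its other side. C7 is next to C5, C8 is next to C3, and C7 is joined to C8.

The product is `N[C@@:5]12O[C@@H:3]1[CH:8]=[CH:7]2`. Now C5 and C3 are bonded to one another. That is the new bond: C5-C3 forms. With the oxygen, these two carbons make a ring of three atoms in the drawing. With C7 and C8 they make a ring of four. The drawn double bond now lies between C7 and C8. I keep the whole change in view as `N[c:5]1o[cH:3][cH:8][cH:7]1>>N[C@@:5]12O[C@@H:3]1[CH:8]=[CH:7]2`.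

One bond is made and the ring carbons rearrange around it. To what set of reactions does this belong, and what is counted there?

What makes these reactions one class: C5-C3 forms, and C5-C7 and C7-C8 and C3-C8 change their bond order; one reactant molecule; the RGD1 data set, computed anew at B3LYP-D3(BJ)/def2-SVP. Nothing else is shared by rule. The numbers of the class are counted over the 39 reactions of this class from the RGD1 data set that we have computed anew, each with a path of our own that joins its two ends.

Before I use a number, I fix the convention: the level is ωB97M-V/def2-TZVP//B3LYP-D3(BJ)/def2-SVP in the gas phase and the energies are given in electronic energy, unless something else is named; a barrier is counted from the minimum at the reactant end of the path.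

How good is the median as a stand-in within the set itself? The test over the members yields a mean absolute error of 5.7 kcal/mol for the card's own estimate of the barrier in electronic energy (the median of the other members), each member left out in turn. How often does it land near? In the same test, for 23% of the members the left-out estimate lies within two kcal/mol of the calculated barrier.

That tells me how to weigh the tool. Now the tool itself. The anchor is a median barrier of the class of 86.2 kcal/mol in electronic energy above the minimum at the reactant end of the path. Toward the upper end of the spread stands a 90th-percentile barrier of the class of 91.3 kcal/mol. On the energy of the change as a whole, the count has a median reaction energy of the class of 57.2 kcal/mol in electronic energy.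

What does this say for my furan with its amino group on C5? Here the class card's estimate of 86.1 kcal/mol for the barrier in electronic energy above the minimum at the reactant end of the path at ωB97M-V/def2-TZVP//B3LYP-D3(BJ)/def2-SVP in the gas phase, made without this reaction, came out 2.6 kcal/mol too low.

The case's own values come next. For this reaction the calculation finds a barrier of 88.7 kcal/mol in electronic energy above the minimum at the reactant end of the path at ωB97M-V/def2-TZVP//B3LYP-D3(BJ)/def2-SVP in the gas phase. Between the two ends of the path lies a reaction energy of 66.6 kcal/mol in electronic energy between the minima at the two ends of the path at ωB97M-V/def2-TZVP//B3LYP-D3(BJ)/def2-SVP in the gas phase. On where the top sits along the path, the saddle point is early.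

The lengths remain. How wide is the gap between C5 and C3 when the top is reached? Over the set, the spread runs from a 10th-percentile C5-C3 length of 1.82 Å at the transition states of the class to a 90th-percentile C5-C3 length of 1.94 Å. For my case, the class card's estimate of 1.86 Å for C5-C3 at the transition state, made without this reaction, came out 0.04 Å too long. The optimised saddle point itself has a C5-C3 distance of 1.82 Å at the transition state.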